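The reactant `C[Si](C)(C)[C:3]1=[C:1](Cl)[C:4](=[O:10])[C:2](=[O:5])[O:7]1` is a five-membered ring of C1, C2, C3, C4 and O7. C3 bears the trimethylsilyl group and is joined to the ring oxygen O7. C1 bears the chlorine and is joined to C3 by the only carbon-carbon double bond of the ring. C4 carries the ketone oxygen O10. C2 stands between C4 and O7 and carries the carbonyl oxygen O5, so C2 is the carbonyl carbon of a cyclic ester, with the ketone carbon C4 as its neighbour. The reaction as drawn is `C[Si](C)(C)[C:3]1=[C:1](Cl)[C:4](=[O:10])[C:2](=[O:5])[O:7]1>>C[Si](C)(C)[C:3]([C:1](Cl)=[C:4]=[O:10])=[O:7].[C-:2]#[O+:5]`. The atoms C2 and O5 leave the ring as carbon monoxide, `[C-:2]#[O+:5]`, and the remaining atoms open into the chain `C[Si](C)(C)[C:3](=[O:7])[C:1](Cl)=[C:4]=[O:10]`. For that, C2 must part from both of its ring neighbours: O7-C2 breaks and C2-C4 breaks. C2-O5 becomes the triple bond of carbon monoxide. At the other end of the broken ring, O7-C3 rises to a double bond, and C3 becomes a carbonyl carbon with silicon directly on it, the carbon of an acylsilane. C4-C1 rises to a double bond, and C1-C3 drops to a single bond. C4, still bonded to O10, ends as the central carbon of a ketene, and C1, with its chlorine, links that ketene to the acylsilane carbon C3. In curved-arrow terms, the pair of C2-C4 moves into C4-C1, the pair of the double bond C1-C3 moves into O7-C3, and the pair of O7-C2 stays on C2 as the lone pair of carbon monoxide. No bond to silicon or to chlorine stands among those that change. One molecule enters the step and two separate molecules leave it.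

Each number in a solvent rests on single points at the gas-phase geometries, in electronic energy at B3LYP-D3(BJ)/def2-SVP, and is set against the gas phase; the barrier is counted from the minimum at the reactant end of the path; up to 0.5 kcal/mol counts as about the same. For this fragmentation the calculation gives a barrier of 33.1 kcal/mol in the gas phase. In acetonitrile the conductor-like model raises the barrier by 3.4 kcal/mol and SMD raises it by 4.9 kcal/mol. In toluene the conductor-like model raises the barrier by 1.9 kcal/mol and SMD raises it by 3.1 kcal/mol. Acetonitrile leaves the barrier 1.5 kcal/mol above where toluene leaves it, both in the conductor-like model. Charges are IAO charges. The labelled atoms are the ring atoms C1, C2, C3, C4 and O7 and the carbonyl oxygens O5 and O10, and at them O7-C2 and C2-C4 break, O7-C3 and C4-C1 rise to double bonds, C1-C3 drops to a single bond, and C2-O5 becomes a triple bond. Signs aside, the labelled atoms bear about as much charge at the transition state as at the reactant end of the path. Take 100 steps computed alike whose labelled atoms bear about as much charge, signs aside, at the transition state: acetonitrile in the conductor-like model lowers the barrier in 51 of them, leaves it about the same in 33 and raises it in 16; this step is among the 16 with the higher barrier; in SMD acetonitrile raises this step's barrier.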